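Which bonds have to be made and broken in `C[Si:1](C)(C)[N:6]1C[C@@H](C(F)(F)F)[C:8]1=[O:9]>>C[Si:1](C)(C)[O:9][C:8]1=[N:6]C[C@H]1C(F)(F)F`, and what barrier does the calculation give for this step?

Let us start with those two bonds: Si1-O9 has to form and Si1-N6 has to break.

The step drawn here, read from left to right, is a 1,3-shift of a silyl group from nitrogen to oxygen.

Now take the reactant piece by piece. It has a four-membered ring, built from N6, a methylene carbon, a ring carbon bearing one hydrogen and the trifluoromethyl group, and C8, which closes the ring back to N6. C8 is a carbonyl carbon, joined to O9 by a double bond, and with N6 in the ring this makes the molecule a lactam. N6 has three neighbours, all joined by single bonds: C8, the methylene carbon and Si1. Si1 is the silicon of a trimethylsilyl group, and its four substituents are the three methyl groups and N6. O9 has C8 as its sole neighbour. N6 and O9 are both bonded to C8, and this is the carbon that lies between the atom that gives up Si1 and the atom that takes it.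

Two further bonds change their order. N6-C8 rises to a double bond, and C8-O9 drops to a single bond. No ring bond breaks, and the trifluoromethyl group remains on its ring carbon, next to C8. What is new in the product is a carbon-nitrogen double bond within the four-membered ring and a silicon-oxygen bond outside it: N6 now bears no silicon, and O9 bears Si1 and C8.

Geometries from B3LYP-D3(BJ)/def2-SVP; on them electronic energies in the gas phase, barriers from the reactant at its lowest located minimum.

39.5 kcal/mol at B3LYP-D3(BJ)/def2-SVP, 35.8 kcal/mol at ωB97M-V/def2-TZVP: this step's barrier moves by -3.7 kcal/mol between the two.

Eight of ten of the 92 steps of its class computed alike show a move between -3.6 kcal/mol and -1.5 kcal/mol, with a median of -2.1 kcal/mol: this step lies under the lower end of that span.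

Add the class's median to a barrier at B3LYP-D3(BJ)/def2-SVP: in eight of ten or more of these steps the sum lay within 1.5 kcal/mol of the barrier at ωB97M-V/def2-TZVP; on a next step of the class allow for as much.

On this step itself 39.5 kcal/mol with the median added gives 37.4 kcal/mol, 1.6 kcal/mol from the 35.8 kcal/mol at ωB97M-V/def2-TZVP: outside that allowance; taken as it is, the barrier at B3LYP-D3(BJ)/def2-SVP misses that at ωB97M-V/def2-TZVP by 3.7 kcal/mol; this step is itself among the 92 steps counted.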